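Look first at the diene `[CH2:3]=[CH:6]/[CH:8]=[CH:9]/C(F)(F)F` and the alkene `[CH2:2]=[CH:1]C(=O)NC`. The diene ends in a methylene carbon, C3, at one terminus and in C9 at the other, and C9 carries the trifluoromethyl group. The alkene has C1 and C2: C1 bears the methylcarbamoyl group, and C2 is a methylene end. In the formyl member the diene is the same, and the alkene `[CH2:2]=[CH:1]C=O` has a formyl group on C1.

What changes in the reaction? It is drawn as `FC(F)(F)/[CH:9]=[CH:8]/[CH:6]=[CH2:3].CNC(=O)[CH:1]=[CH2:2]>>CNC(=O)[C@@H:1]1[CH2:3][CH:6]=[CH:8][C@@H:9](C(F)(F)F)[CH2:2]1`. C3-C1 and C9-C2 form, so a ring of six atoms closes, and C6-C8 rises to a double bond. C3-C6, C8-C9 and C1-C2 each drop to a single bond. The group that varies sits on C1, an atom that gains a bond.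

What would one expect from the structures alone? The forecaster reasoned that the diene would contribute little and that the activation of the alkene would govern the reaction. It thought that the formyl group would lower the vacant orbital of the alkene more strongly than the amide. It reasoned that the nitrogen lone pair of the amide would donate back into the carbonyl and blunt its pull on the alkene. The forecaster argued that the amide would also bring more size near C1. The forecaster expected the formyl member to have the lower barrier, and it guessed a definite size for the gap.

Barriers are counted from the separated molecules; unless something else is named they are given in electronic energy, in the gas phase, at ωB97M-V/def2-TZVP//B3LYP-D3(BJ)/def2-SVP. Each member's transition state is the exo one; the endo paths are not compared here. On the order of the two members, the blind forecast that the formyl member would have the lower barrier does not hold: the barrier in electronic energy above the separated molecules at ωB97M-V/def2-TZVP//B3LYP-D3(BJ)/def2-SVP in the gas phase for the methylcarbamoyl member, 17.0 kcal/mol, is lower than that for the formyl member, 18.1 kcal/mol. The blind forecast of 3.5 kcal/mol for the gap by which the formyl member would lie below the other, both barriers taken in electronic energy above the separated molecules at ωB97M-V/def2-TZVP//B3LYP-D3(BJ)/def2-SVP in the gas phase, came out 4.6 kcal/mol too large. For the pair as a whole, the barrier in electronic energy above the separated molecules at ωB97M-V/def2-TZVP//B3LYP-D3(BJ)/def2-SVP in the gas phase of the methylcarbamoyl member lies 1.1 kcal/mol below that of the formyl member.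

How do the forming bonds stand at the saddle point? The changed group sits on C1. The bond to ask about next is C3-C1. C3-C1 at the transition state of the methylcarbamoyl member, 2.38 Å, is shorter than that bond at the transition state of the formyl member, 2.49 Å. At the other end of the alkene, C2 is the atom that bonds to C9, the carbon with the trifluoromethyl group. C9-C2 at the transition state of the formyl member, 2.11 Å, is shorter than that bond at the transition state of the methylcarbamoyl member, 2.16 Å. Inside each member the two distances can be read against each other. For the formyl member, C9-C2 at the transition state of the formyl member, 2.11 Å, is shorter than C3-C1, 2.49 Å. For the methylcarbamoyl member, C3-C1 at the transition state of the methylcarbamoyl member, 2.38 Å, is longer than C9-C2, 2.16 Å.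

By bond order is meant the Wiberg bond order in the IAO basis, at B3LYP-D3(BJ)/def2-SVP. How far have the two forming bonds come? The mean share of their change in bond order that the two forming bonds have made at the transition state of the formyl member, 34%, and that at the transition state of the methylcarbamoyl member, 35%, are about the same. The transition state is early in both members. Bond by bond, at the transition state of the formyl member, C3-C1 is less advanced than C9-C2. How evenly do the bonds move? The synchronicity at the transition state of the methylcarbamoyl member, 0.86, is larger than that at the transition state of the formyl member, 0.75.

Where does the step end? The reaction energy in electronic energy between the separate, relaxed molecules of the two sides at ωB97M-V/def2-TZVP//B3LYP-D3(BJ)/def2-SVP in the gas phase for the methylcarbamoyl member, -49.2 kcal/mol, is lower than that for the formyl member, -47.4 kcal/mol.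

Computed a second way, the barrier in electronic energy above the separated molecules at B3LYP-D3(BJ)/def2-SVP in the gas phase for the formyl member, 10.5 kcal/mol, and that for the methylcarbamoyl member, 10.0 kcal/mol, are about the same.

Does the C3-C1 distance at the transition state go along with the barrier here?

In this pair the lower barrier in electronic energy above the separated molecules at ωB97M-V/def2-TZVP//B3LYP-D3(BJ)/def2-SVP in the gas phase goes with the shorter C3-C1 distance at the transition state.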